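I start with what the forecaster saw: the structures, the bonds that change, the level and the medium. It saw no number of the calculation. So I look at the same drawing. The reaction as drawn is `O=[C:6]=[CH:9]Cl.CC(C)[C:4](C)=[C:7]=O>>CC(C)[C@@:4]1(C)[C:6](=O)[C@@H:9](Cl)[C:7]1=O`. As drawn, from left to right, this step is a [2+2] cycloaddition of two ketenes to a cyclobutane-1,3-dione. Partner A is `O=[C:6]=[CH:9]Cl`, which bears C6 and C9, and partner B is `C[C:4](=[C:7]=O)C(C)C`, which bears C4 and C7.

I read the atoms one at a time. C9 carries the chlorine and one hydrogen. C6 is its neighbour, the central carbon that holds an oxygen. C4 carries a methyl group and an isopropyl group. C7 is its neighbour, again a central carbon that holds an oxygen. Two bonds form: C9-C7 and C6-C4. C9-C6 drops to a single bond, and so does C4-C7. The product has a four-membered ring with its two carbonyl groups opposite each other. That much is plain from the drawing, and I hold on to it.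

Now the forecast. The forecaster assumed that the two bonds would close one after the other. In the forecaster's view the two alkyl groups should make C4 the nucleophilic end. The forecaster thought the chlorine should make C6 the most electrophilic carbonyl carbon. So C6-C4 was expected to form first. It expected C6-C4 to be short at the saddle point, while C9-C7 should still be a long contact. The forecaster argued that the match of the two ends should bring the barrier down. It also expected the new quaternary carbon at C4 and the isopropyl group to push the barrier back up. The forecaster judged that one bond would be largely made and that the ring would still be distant from its final geometry. The forecaster concluded that the transition state should be central.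

Now I go to the calculation, one item at a time. I begin with the saddle point itself. The optimised structure carries a single imaginary frequency of 371i cm-1. Next I want the lengths, one forming bond at a time. I take the bond from the chlorine-bearing carbon. The saddle point has a C9-C7 distance of 1.86 Å at the transition state. The forecast of 2.70 Å for C9-C7 is 0.84 Å longer than the calculated value. I go to the other forming bond. The same structure has a C6-C4 distance of 2.86 Å. The forecast of 2.00 Å for C6-C4 is 0.86 Å shorter than the calculated value. I want the reference for both distances. At the other end of the path stand a C9-C7 distance of 1.55 Å at the product end of the path and a C6-C4 distance of 1.55 Å.

How far has each bond come? Lengths alone leave that open, so I go to the electrons. The bond orders are of Wiberg's kind, in the IAO basis and the charges are IAO charges, at B3LYP-D3(BJ)/def2-SVP. The forming bonds show a C9-C7 bond order of 0.49 at the transition state and a C6-C4 bond order of 0.11. The two drawn double bonds show a C9-C6 bond order of 1.32 and a C4-C7 bond order of 1.48. I turn these into progress. C9-C7 has covered 53% of the way to its product bond order, and C6-C4 has covered 12% of the way to its product bond order. The two forming bonds have made 33% of their change in bond order on average. The two bonds come together in one figure, a synchronicity of 0.37 at the transition state. The blind forecast that the transition state would be central does not hold: the saddle point is early. Then the shape of the whole route. The path runs in one stage. As for the sequence, along the path C9-C7 changes before C6-C4. The blind forecast that C6-C4 would form first does not hold. And the motion across the saddle point? Of the stretching of the two forming bonds in the imaginary mode, C9-C7 makes up 88%.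

Where does the charge go? Partner A has given up 0.25 e of charge at the transition state, and partner B has taken up 0.25 e of charge at the transition state. I check this on single atoms, each beside its own start. The path begins with C9 with a charge of -0.37 e at the reactant end of the path, and the saddle point has C9 with a charge of -0.26 e at the transition state. For the carbon across from it, the path begins with C7 with a charge of 0.39 e at the reactant end of the path, and the saddle point has C7 with a charge of 0.30 e at the transition state.

Now the energies, and I fix the convention before anything else. Energies are given in electronic energy at B3LYP-D3(BJ)/def2-TZVP//B3LYP-D3(BJ)/def2-SVP in the gas phase, unless something else is named, and a barrier is counted from the complex of the two partners. What does the deformation cost each partner? The electronic distortion energy of partner A at B3LYP-D3(BJ)/def2-SVP in the gas phase, 6.2 kcal/mol, is smaller than that of partner B, 24.3 kcal/mol. Against that stands an electronic interaction energy of -13.1 kcal/mol between the two distorted partners at the transition state at B3LYP-D3(BJ)/def2-SVP in the gas phase. I note the other starting point next. Here I find a 17.5 kcal/mol barrier in electronic energy above the separated molecules at B3LYP-D3(BJ)/def2-SVP in the gas phase. A continuum medium comes in now. Going from the gas phase to the SMD (solvation model based on density) continuum model of toluene at B3LYP-D3(BJ)/def2-SVP, in electronic energy, lowers the barrier, counted from the separated molecules, by 1.3 kcal/mol. The second medium is next. Going from the gas phase to the SMD (solvation model based on density) continuum model of acetonitrile at B3LYP-D3(BJ)/def2-SVP, in electronic energy, lowers the barrier, counted from the separated molecules, by 3.6 kcal/mol. I also want the overall balance of the step. It comes to a -24.1 kcal/mol reaction energy in electronic energy between the minima at the two ends of the path at B3LYP-D3(BJ)/def2-TZVP//B3LYP-D3(BJ)/def2-SVP in the gas phase. One height remains, the one I came for. The calculation arrives at a 23.4 kcal/mol barrier in electronic energy above the complex of the two partners at B3LYP-D3(BJ)/def2-TZVP//B3LYP-D3(BJ)/def2-SVP in the gas phase. The blind forecast of 23.0 kcal/mol for the barrier in electronic energy above the complex of the two partners at B3LYP-D3(BJ)/def2-TZVP//B3LYP-D3(BJ)/def2-SVP in the gas phase lies 0.4 kcal/mol under the calculated value and counts as a hit. On the same geometries the more reliable ωB97M-V/def2-TZVP puts this step's reaction energy about 7 kcal/mol lower than B3LYP-D3(BJ)/def2-TZVP does, which would make it about -31 kcal/mol. ωB97M-V/def2-TZVP also gives this step a barrier of 26.0 kcal/mol above the complex of the two partners.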